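`C[C@H:8]1[CH:7]=[C:3](C2CCC2)[CH2:5][C:6]1=[O:1]`

Let us start with what hangs on the ring, before anything moves. We have a five-membered ring with a carbonyl group in it: C6 carries O1 and has no hydrogen. One ring neighbour of C6 is C8, which bears a methyl group and one hydrogen. The other ring neighbour is C5, a plain methylene. Going on around the ring from C8 we meet C7, which has one hydrogen and is double-bonded to C3. C3 closes the way back to C5, and it carries the cyclobutyl group, a four-membered ring of its own. So the two carbons on either side of the carbonyl carbon are different, and the substituted alkene stands opposite C6.

Here is the step on the board: `C[C@H:8]1[CH:7]=[C:3](C2CCC2)[CH2:5][C:6]1=[O:1]>>C/[CH:8]=[CH:7]/[C:3](C1CCC1)=[CH2:5].[C-:6]#[O+:1]`. As drawn, from left to right, this step is a cheletropic loss of carbon monoxide from a cyclic ketone to a diene.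

Let us read off what must change. Two bonds break, C8-C6 and C5-C6, and both of them are bonds to the carbonyl carbon. C6 and O1 leave as carbon monoxide, so C6-O1 goes from the drawn double bond to the drawn triple bond. The four remaining ring carbons stay linked as a chain: C8, C7, C3, C5. C8-C7 rises to a double bond, C3-C5 rises to a double bond, and C7-C3 drops to a single bond. The methyl group stays on C8, and the cyclobutyl group stays on C3.

Let us set the numbers aside for a moment and ask what the structures alone would lead someone to expect. One would expect the two bonds at C6 to behave differently because C8 and C5 carry different groups. The forecaster reasoned that breaking C8-C6 first should leave a secondary center stabilized by the methyl group and the adjacent alkene, whereas breaking C5-C6 first would leave a primary center. It expected C8-C6 to stretch earlier than C5-C6. The forecaster expected C5-C6 to lengthen in the same concerted event, so it expected a single transition state and one stage without an intermediate. The forecaster reasoned that this step should not be strongly driven because only one new double bond would be gained. It inferred a value for the barrier from that. The forecaster pictured a late transition state with the diene geometry largely developed.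

Now we walk the path, and we fix our terms for that: energies are given in electronic energy at B3LYP-D3(BJ)/def2-SVP in the gas phase, unless something else is named, and a barrier is counted from the minimum at the reactant end of the path. For the bonds, bond orders are Wiberg bond orders in the IAO basis and charges are IAO charges.

Our eyes stay on the carbonyl carbon and its two ring neighbours, C8 and C5. At 25% of the stretch of the path in which the bonds change the electronic energy at B3LYP-D3(BJ)/def2-SVP in the gas phase is 36.0 kcal/mol above the minimum at the reactant end of the path, with C8-C6 at 1.88 Å (bond order 0.73), C5-C6 at 1.72 Å (0.82).

The next thing to find is the top of the path. Where on this stretch does it lie? The transition state comes at 53% of the stretch of the path in which the bonds change. And what do the two ring bonds at C6 look like there? At 53% of the stretch of the path in which the bonds change the electronic energy at B3LYP-D3(BJ)/def2-SVP in the gas phase is 52.3 kcal/mol above the minimum at the reactant end of the path, with C8-C6 at 2.16 Å (bond order 0.38), C5-C6 at 2.08 Å (0.43). The blind forecast that the transition state would be late does not hold: judged by how far the bond changes have come, the transition state is central.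

Now the height of that point. In the calculation, the transition state carries a barrier in electronic energy above the minimum at the reactant end of the path at B3LYP-D3(BJ)/def2-SVP in the gas phase that comes to 52.3 kcal/mol. Right beside it we write a barrier in electronic energy above the minimum at the reactant end of the path at ωB97M-V/def2-TZVP//B3LYP-D3(BJ)/def2-SVP in the gas phase that comes to 55.1 kcal/mol. On the height, the blind forecast of 52.0 kcal/mol for the barrier in electronic energy above the minimum at the reactant end of the path at B3LYP-D3(BJ)/def2-SVP in the gas phase was 0.3 kcal/mol too low, which counts as a hit.

Let us turn to the two breaking bonds themselves. Do they change together, or one after the other? C8-C6 reaches half of its change at 46% of the stretch of the path in which the bonds change, and C5-C6 reaches half of its change at 50% of that stretch. C8-C6 and C5-C6 are about equally far along at the transition state. As for their sequence, the blind forecast that C8-C6 would change before C5-C6 along the path stays open: the calculation does not settle it. The forecast that the path would run in one stage holds: along the path the bonds change in one stage.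

We go on past the transition state and look once more at the same two bonds to C6. At 99% of the stretch of the path in which the bonds change the electronic energy at B3LYP-D3(BJ)/def2-SVP in the gas phase is 37.0 kcal/mol above the minimum at the reactant end of the path, with C8-C6 at 2.64 Å (bond order 0.06), C5-C6 at 2.66 Å (0.06).

The point at 99% of that stretch is not the path's end: its energy stands 9.4 kcal/mol above the minimum at the product end of the path. The step has a reaction energy of 27.6 kcal/mol in electronic energy between the minima at the two ends of the path at B3LYP-D3(BJ)/def2-SVP in the gas phase.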